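Which bonds have to be made and broken in `CCC[C:7](=[O:9])[CH2:8][B:3](C)C>>CCC[C:7]([O:9][B:3](C)C)=[CH2:8]`? B3-O9 forms, and B3-C8 breaks.

As drawn, from left to right, this step is a 1,3-shift of boron from carbon to oxygen in an alpha-boryl ketone.

What stands on the left? `CCC[C:7](=[O:9])[CH2:8][B:3](C)C` is a ketone. C7 carries O9 by a double bond, with a propyl group on one side and the methylene carbon C8 on the other. C8 bears B3, and B3 bears two methyl groups.

What stands on the right? `[CH2:8]=[C:7](CCC)[O:9][B:3](C)C` is an alkene with a terminal methylene carbon, C8, doubly bonded to C7. C7 carries the propyl group and O9, and O9 links C7 to B3, which bears two methyl groups.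

What becomes of the links around C7? C7-O9 drops to a single bond, and C8-C7 rises to a double bond.

What surrounds boron on each side? B3 has three neighbours on both sides: two methyl carbons and C8 on the left, two methyl carbons and O9 on the right.

Both levels are run on one set of geometries, from B3LYP-D3(BJ)/def2-SVP; a reaction energy is the difference between the reactant and the product, each at its lowest located minimum; all energies are electronic energies in the gas phase.

At M06-2X/def2-TZVP this step's reaction energy is -19.5 kcal/mol; at ωB97M-V/def2-TZVP it is -17.0 kcal/mol: the reaction energy shifts by +2.5 kcal/mol.

For this class (68 counted steps), the median shift is +2.8 kcal/mol, with eight of ten between +2.5 kcal/mol and +3.6 kcal/mol; among those counted, this step lies at the lower end of that span.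

Given a further step of the class, the estimate of the reaction energy at ωB97M-V/def2-TZVP is the value at M06-2X/def2-TZVP plus 2.8 kcal/mol, give or take 0.8 kcal/mol (how far the span above reaches from its median); that margin is on the change of level alone.

This step by the rule: -19.5 kcal/mol plus 2.8 kcal/mol comes to -16.7 kcal/mol; at ωB97M-V/def2-TZVP the calculation gives -17.0 kcal/mol, 0.3 kcal/mol away, inside the margin.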